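On seeing `C[N+:3](=[CH2:4])[N-:5]C(=O)C(F)(F)F.C[C:9]#[C:8]c1ccco1>>C[N:3]1[CH2:4][C:8](c2ccco2)=[C:9](C)[N:5]1C(=O)C(F)(F)F`, the forecaster thought at once of the trifluoroacetyl group on N5. As drawn, from left to right, this step is a 1,3-dipolar cycloaddition of an azomethine imine to an alkyne. Partner A is `[CH2:4]=[N+:3](C)[N-:5]C(=O)C(F)(F)F`, which bears N3, C4 and N5, and partner B is `C[C:9]#[C:8]c1ccco1`, which bears C8 and C9.

What can be read off the drawing alone? C4 is a methylene end, C8 bears the furan ring and C9 bears a methyl group. Two bonds form, C4-C8 and N5-C9. C4-N3 drops to a single bond, and the triple bond between C8 and C9 becomes a double bond. The product holds a new five-membered ring.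

What remains to be settled? A barrier, two lengths and the place of the saddle point on the path. The forecaster argued that the acyl group should draw charge out of partner A. It reasoned that the furan ring would enrich partner B, which it judged a matched pairing. It also assumed that alkynes would be poorer partners than alkenes, and it expected the two substituents on the triple bond to add cost. The forecaster weighed these opposing claims to reach one figure for the barrier. The forecaster reasoned that the terminal carbon C4 would be the more reactive site. N5 should trail, since its lone pair would be delocalised into the amide. It expected C4-C8 to be the shorter forming bond at the saddle point and N5-C9 to be appreciably longer. The forecaster concluded that long forming bonds and an alkyne only mildly bent would place the transition state early on the path.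

Where, then, do the atoms stand at the saddle point? The optimised structure has C4-C8 measuring 2.12 Å at the transition state. The forecast of 2.20 Å for C4-C8 proved 0.08 Å too long, which counts as a hit. The second forming bond needs its own check, and the same structure has N5-C9 measuring 2.46 Å. The forecast of 2.60 Å for N5-C9 proved 0.14 Å too long, which counts as a hit. What do these bonds measure once made? The product has C4-C8 measuring 1.51 Å at the product end of the path and N5-C9 measuring 1.43 Å.

A length is one yardstick, and bonding needs another. By bond order is meant the Wiberg bond order in the IAO basis, by charge the IAO charge, at B3LYP-D3(BJ)/def2-SVP. How much bond is present at the saddle point? The calculation shows a C4-C8 bond order of 0.36 at the transition state and an N5-C9 bond order of 0.19. And the bonds that must give up order? Those two show a C4-N3 bond order of 1.40 and a C8-C9 bond order of 2.33. How far along its whole change has each forming bond come? C4-C8 has made 37% of its change in bond order, and N5-C9 has made 18% of its change in bond order. On average the two forming bonds stand at 27% of their change in bond order. The blind forecast that the transition state would be early holds: the transition state is early.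

Energies are the next thing to ask for. What follows is electronic energy at ωB97M-V/def2-TZVP on geometries from B3LYP-D3(BJ)/def2-SVP in the gas phase, with each barrier counted from the complex of the two partners, wherever nothing else is named. What is the step worth from end to end? The calculation gives a reaction energy of -46.3 kcal/mol at ωB97M-V/def2-TZVP//B3LYP-D3(BJ)/def2-SVP in the gas phase, in electronic energy, between the minima at the two ends of the path. Which orbital pair is the nearer one? The gap from the HOMO of partner B to the LUMO of partner A at B3LYP-D3(BJ)/def2-SVP, 3.6 eV, is smaller than the gap from the HOMO of partner A to the LUMO of partner B at B3LYP-D3(BJ)/def2-SVP, 6.4 eV. How is the cost of distortion divided between the partners? The electronic distortion energy of partner A at B3LYP-D3(BJ)/def2-SVP in the gas phase, 14.2 kcal/mol, and that of partner B, 14.1 kcal/mol, are about the same. And what does their contact pay back? The 14.2 kcal/mol of electronic energy to distort partner A, the 14.1 kcal/mol of electronic energy to distort partner B and the electronic interaction energy of -23.7 kcal/mol between them add up to the barrier of 4.6 kcal/mol in electronic energy above the separated molecules at B3LYP-D3(BJ)/def2-SVP in the gas phase. That leaves the climb from the complex, which comes out as a barrier of 19.5 kcal/mol at ωB97M-V/def2-TZVP//B3LYP-D3(BJ)/def2-SVP in the gas phase, in electronic energy, above the complex of the two partners. The blind forecast of 17.0 kcal/mol for the barrier in electronic energy above the complex of the two partners at ωB97M-V/def2-TZVP//B3LYP-D3(BJ)/def2-SVP in the gas phase proved 2.5 kcal/mol too low.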